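`C[C:1](=[O:2])[O:5][CH2:6][CH2:8]C(F)(F)C(F)(F)F`

What is the ring of atoms in which the bonds change? At the saddle point of this step it has six atoms: C1, O2, H8, C8, C6 and O5, in that sequence around the ring. The reaction as drawn carries these labels: `C[C:1](=[O:2])[O:5][CH2:6][CH2:8]C(F)(F)C(F)(F)F>>C[C:1]([OH:2])=[O:5].FC(F)(F)C(F)(F)[CH:8]=[CH2:6]`

What are the molecules? The reactant `CC(=O)OCCC(F)(F)C(F)(F)F` is an ester of acetic acid, and its alcohol part is a chain of four carbons that ends in five fluorines. The products are acetic acid, `CC(=O)O`, and a terminal alkene, `C=CC(F)(F)C(F)(F)F`, which keeps the fluorinated end of the chain. The step drawn here, read from left to right, is an ester pyrolysis (syn elimination of an acid from a carboxylic or carbonic ester).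

How do the ring atoms lie in the reactant? C1 is the carbon of the ester group. It carries the methyl group, the doubly bonded O2 and the singly bonded O5. O5 links C1 to C6. C6 is a methylene carbon, and it stands between O5 and C8. C8 is a second methylene carbon, and H8 is one of its two hydrogens. As drawn, O2 and H8 have no bond between them, and that gap is the one place where the ring is open in the reactant.

Which bonds form and which break? One bond forms: H8-O2, which places H8 on the carbonyl oxygen of the ester. Two bonds break: H8-C8 and C6-O5. The three remaining bonds of the ring change their order. C8-C6 rises to a double bond, and this is the double bond of the alkene. O5-C1 rises to a double bond. C1-O2 drops to a single bond. The two oxygens on C1 thus exchange their roles: O5 ends as the carbonyl oxygen of acetic acid and O2 as its hydroxyl oxygen.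

What does the step bear at the reacting atoms? C1 bears the methyl group. C6 bears two hydrogens and no other group, and both hydrogens stay on it. C8 bears H8, another hydrogen and the pentafluoroethyl group. The carbon of that group bound to C8 has two fluorines, and the end carbon has three. No fluorine stands on a ring atom: the fluorines begin on the neighbour of C8.

Energies are electronic, at B3LYP-D3(BJ)/def2-SVP in the gas phase, counted from the minimum at the reactant end of the path; how far a bond has come means the share made of its change in Wiberg bond order between the path's two ends. 44.7 kcal/mol up to the saddle point, +16.4 kcal/mol from end to end of the path. The saddle point in numbers: H8-O2 1.17 Å (bond order 0.47), H8-C8 1.45 Å (bond order 0.36) and C6-O5 1.82 Å (bond order 0.50).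

There the three forming and breaking bonds have come 55% of their way on the mean; in its class, 208 steps computed alike, the median is 53% and eight of ten lie between 50% and 55%: this step lies at the upper edge of that span, within a point of its end. These steps split at their median reaction energy, +8.8 kcal/mol: the less uphill half has its saddle points at a median of 52%, the other half at 53%: within a point of each other: in this class the two halves do not part; this step is of the more uphill half. Its class beside two others computed alike, in the order of their median reaction energies; each gives that median and the median of how far the bonds have come at the saddle points: a Diels-Alder reaction, 3,898 steps: -35.0 kcal/mol, 35%; a 1,3-dipolar cycloaddition of a nitrone to an imine, 62 steps: -12.4 kcal/mol, 44%; this step's class, 208 steps: +8.8 kcal/mol, 53%. In this step's class the bonds have come within 3 points of the class's median in eight of ten or more of the steps: so much to allow for on a next step of the class.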